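The question: on the two rival paths from `CC(=O)N/[CH:3]=[CH:1]\[O:8][CH2:5][CH:9]=[CH2:6]` to `CC(=O)N[C@@H:3]([CH2:6][CH:9]=[CH2:5])[CH:1]=[O:8]`, chair and boat, how high is each barrier, and what sets the two transition states apart?

Both paths share their start, their end and their bond changes, and one reaction scheme serves for both: `CC(=O)N/[CH:3]=[CH:1]\[O:8][CH2:5][CH:9]=[CH2:6]>>CC(=O)N[C@@H:3]([CH2:6][CH:9]=[CH2:5])[CH:1]=[O:8]`. Read along the reactant, the chain runs from C3, which carries the acetamide nitrogen, through C1 to the ether oxygen O8, and on through C5 and C9 to the terminal carbon C6. C3 and C1 are joined by a double bond, as are C9 and C6. The two ends of this chain meet: C3-C6 forms and O8-C5 breaks, in the same step. Around them, C1-O8 rises to a double bond and C5-C9 rises to a double bond, while C3-C1 drops to a single bond and C9-C6 drops to a single bond. In the product, C1 is the aldehyde carbon, C3 carries the nitrogen, the aldehyde carbon and the new allyl group, and C5 is the terminal carbon of that allyl group.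

At the transition state the reacting atoms form a ring of six atoms on either path. The bonds are the same on both paths; the fork lies in the shape of this ring, and each path goes by its name: chair or boat. Throughout, bond orders are Wiberg bond orders in the IAO basis, at B3LYP-D3(BJ)/def2-SVP. Three things stay open. How long are the two changing bonds at each transition state, and how far have they come? How high is each barrier? And what differs between the two transition states?

Start with the chair path. Its optimised structure has 2.49 Å for C3-C6 and 2.00 Å for O8-C5 at the chair transition state. In this structure, the two forming and breaking bonds have made 41% of their change in bond order on average.

The boat path comes next, with the same two bonds in view. Its optimised structure shows 2.60 Å for C3-C6 and 2.11 Å for O8-C5 at the boat transition state. Here, the two forming and breaking bonds have made 44% of their change in bond order on average.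

With both structures in hand, the heights come in. Unless something else is named, an energy here is an electronic energy at ωB97M-V/def2-TZVP on geometries from B3LYP-D3(BJ)/def2-SVP in the gas phase, and a barrier is counted from the reactant at its lowest located minimum. For this pair of paths, from the chair path to the boat path the barrier in electronic energy above the reactant at its lowest located minimum at ωB97M-V/def2-TZVP//B3LYP-D3(BJ)/def2-SVP in the gas phase goes up by 5.3 kcal/mol, from 28.6 kcal/mol to 33.9 kcal/mol. With both barriers named, the chair path is favoured over the boat path, of the paths computed.

Now the transition states, one question at a time. Where does each stand on its path? The transition state is central in both paths. Which of the two changing bonds has come further on each path? At the chair transition state, O8-C5 is further along than C3-C6, and at the boat transition state, O8-C5 is further along than C3-C6. How evenly do the two bonds change on each path? The synchronicity at the chair transition state, 0.58, is larger than that at the boat transition state, 0.49. What about the average progress of the two bonds? The mean share of their change in bond order that the two forming and breaking bonds have made at the chair transition state, 41%, and that at the boat transition state, 44%, are about the same. How do the paths compare on the breaking bond? O8-C5 at the boat transition state, 2.11 Å, is longer than that bond at the chair transition state, 2.00 Å. What reaction energy does each path come to? The reaction energy in electronic energy between the separate, relaxed molecules of the two sides at ωB97M-V/def2-TZVP//B3LYP-D3(BJ)/def2-SVP in the gas phase on the chair path, -18.3 kcal/mol, and that on the boat path, -18.4 kcal/mol, are about the same. What does the pair of barriers look like at the level used for the geometries? The barrier in electronic energy above the reactant at its lowest located minimum at B3LYP-D3(BJ)/def2-SVP in the gas phase on the chair path, 22.2 kcal/mol, is lower than that on the boat path, 26.2 kcal/mol.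

Does the C3-C6 distance at the transition state go along with the barrier in this pair? In this pair the lower barrier in electronic energy above the reactant at its lowest located minimum at ωB97M-V/def2-TZVP//B3LYP-D3(BJ)/def2-SVP in the gas phase goes with the shorter C3-C6 distance at the transition state.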